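`[BH3-:1][NH3+:8].C1COC([C:9](C2CC2)=[O:6])O1>>[BH2:1][NH2:8].C1COC([C@@H:9](C2CC2)[OH:6])O1`

`[BH3-:1][NH3+:8].Clc1ccc([C:9](C2CC2)=[O:6])cc1>>[BH2:1][NH2:8].Clc1ccc([C@@H:9](C2CC2)[OH:6])cc1`

The pair shown is made of two reactions of a single class: from left to right as drawn, a transfer of two hydrogens from an amine borane to a carbonyl group each time.

In the 1,3-dioxolan-2-yl member and the 4-chlorophenyl member alike, the left-hand side pairs the amine borane, with B1 bonded to N8, with a carbonyl compound whose carbon C9 carries a cyclopropyl ring. B1 bears a formal negative charge and holds H1 among its three hydrogens; N8 bears a formal positive charge and holds H8 among its three. On the right-hand side of each stand two neutral molecules: one in which B1 and N8 keep two hydrogens each, and an alcohol in which C9 carries the former H1 and O6 carries the former H8. Two bonds are new, H8-O6 and H1-C9. Two are gone, H8-N8 and B1-H1. C9-O6 drops to a single bond. The changed group stands on C9 on both sides, an atom whose bonds change. In the 1,3-dioxolan-2-yl member it is a five-membered ring of three carbons and two oxygens, joined to C9 through the ring carbon between the two oxygens. In the 4-chlorophenyl member it is a six-membered carbon ring, joined to C9 through the ring carbon opposite the one that bears chlorine.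

What is compared throughout is the reaction energy at B3LYP-D3(BJ)/def2-SVP in the gas phase; reactants and products keep the structures optimised at B3LYP-D3(BJ)/def2-SVP, where their harmonic frequencies are computed as well; reaction energies are ranked with their signs, the more negative being the lower, and not ranked at 1.0 kcal/mol or less apart; for both members the reaction energy is taken between the separate, relaxed molecules of the two sides, right-hand side less left-hand side; each free energy is that of ideal gases at 1 atm and 298.15 K. Taken in electronic energy, the reaction energy is -21.4 kcal/mol in the 1,3-dioxolan-2-yl member's case and -13.1 kcal/mol in the 4-chlorophenyl member's: the 1,3-dioxolan-2-yl member is lower in reaction energy by 8.3 kcal/mol. For the reaction energy in free energy the calculation returns -19.4 kcal/mol for the 1,3-dioxolan-2-yl member and -11.9 kcal/mol for the 4-chlorophenyl member: the 1,3-dioxolan-2-yl member is lower in reaction energy by 7.5 kcal/mol. Subtracting the 1,3-dioxolan-2-yl member's reaction energy from the 4-chlorophenyl member's gives the energy of a formal exchange: the 4-chlorophenyl member's reaction forwards, the 1,3-dioxolan-2-yl member's backwards. From electronic energy to free energy, +2.0 kcal/mol is the shift of the 1,3-dioxolan-2-yl member's reaction energy and +1.2 kcal/mol that of the 4-chlorophenyl member's: the difference goes from +8.3 kcal/mol to +7.5 kcal/mol, a change of 0.8 kcal/mol. In this class, where 271 pairs of 249 reactions are counted, by size, reaction energies shift by 2.0 kcal/mol in the median and differences change by 0.4 kcal/mol; eight in ten differences change by no more than 0.8 kcal/mol; ranking is possible in electronic energy for 198 pairs: in free energy the ranking comes out the same in 184, opposite in none, too close to call in 14; this pair is part of that count. On a further pair from this class, take the difference as it stands in electronic energy and use that value in free energy: eight pairs out of ten stay within 0.8 kcal/mol; in 184 of the 198 ranked pairs the lower member stays the same; single reaction energies are shifted at least twice as much, 2.0 kcal/mol against 0.4 kcal/mol in the median; the 0.8 kcal/mol reflects how the differences scatter, not how accurate the harmonic treatment is. For this pair the rule is off by 0.8 kcal/mol, a miss within the 0.8 kcal/mol that covers eight pairs in ten; in electronic energy as in free energy, the lower reaction energy belongs to the 1,3-dioxolan-2-yl member.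

How often such an estimate holds was counted on some computed cases of the class; for further cases it may hold less often.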